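In the reaction `c12c[c:1]([cH:10][c:8]([O:2][C:4](C)([CH:9]=[CH2:3])C)c1oc(c2)-c1ccc(cc1)C1NCCN=1)C1NCCN=1>>C1CNC(=N1)c1ccc(cc1)-c1oc2c(c1)C=[C:1]([C@H:10]([CH2:3][CH:9]=[C:4](C)C)[C:8]2=[O:2])C1=NCCN1`, C4 carries two methyl groups and a vinyl group made of C9 and C3, and its fourth bond goes to the ether oxygen O2. O2 joins C4 to the ring carbon C8. Next to C8 stands C10, a ring carbon with one hydrogen, and on the far side of C10 stands C1, which bears an imidazoline group. The ring holding C8, C10 and C1 is fused to a furan ring, and that furan bears an aryl group with a second imidazoline group. In kind, the step is a Claisen rearrangement of an allyl aryl ether. C3-C10 forms and C4-O2 breaks. O2-C8 rises to a double bond and C9-C4 turns into a double bond, while C3-C9 falls to a single bond. C8-C10 and C10-C1 each drop to a single bond. In the product, C10 carries its hydrogen and the new side chain, and O2 is a ketone oxygen on C8.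

What should these groups do to the barrier? The forecaster reasoned that the ring under attack would cost less to disrupt than an isolated benzene ring. It argued that the two methyl groups on C4 would weaken the breaking bond. The forecaster thought they would also stabilise the partial positive charge on the allyl fragment. It expected only a small net effect from the imidazoline group on C1. The forecaster concluded that the barrier should lie a little below that of the unsubstituted allyl ether. The forecaster reasoned that the tertiary centre at C4 would let the breaking bond stretch far before much bonding developed at C3. It expected the forming bond to remain long because the ring carbon would be reluctant to engage.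

The optimised saddle point has 2.20 Å for C3-C10 and 2.11 Å for C4-O2 at the saddle point. For the forming bond, the forecast of 2.40 Å for C3-C10 turned out 0.20 Å too long. The forecast of 2.35 Å for C4-O2 ended up 0.24 Å too long. The outer structures supply the reference values, with C4-O2 at 1.46 Å at the path's start and C3-C10 measuring 1.57 Å at the product end of the path. Bond orders are of Wiberg's kind, taken from GFN2-xTB. The two bonds marked as forming and breaking show a C3-C10 bond order of 0.32 at the saddle point and a C4-O2 bond order of 0.27. The ring bonds around C10 have a C8-C10 bond order of 1.21 and a C10-C1 bond order of 1.22. At O2, the bond to the ring appears as an O2-C8 bond order of 1.44. The allyl unit shows a C9-C4 bond order of 1.39 and a C3-C9 bond order of 1.50.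

How high is the step? Counting starts at the minimum at the start of the path, with gas-phase electronic energy, save where noted. The geometries and energies were computed with OrbMol v2, which is a neural network potential. The calculation arrives at a barrier of 28.5 kcal/mol. The blind forecast of 31.0 kcal/mol for the barrier ended up 2.5 kcal/mol too high. The product side of the step comes with a reaction energy that comes to 2.1 kcal/mol from one end of the path to the other. The path was traced from one starting conformer. The potential approximates ωB97M-V with def2-TZVPD. To match DFT on steps of this kind, the energy of the saddle point was lowered by three tenths of a kcal/mol.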